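The question is how the step `C=[C:7]=[C:9](C)[NH:6][C:8](=O)[CH3:3]>>O=[C:8]=[CH2:3].[H]/[N:6]=[C:9](/C)[CH:7]=C` runs, which bonds change when, and how high its barrier is.

In the reactant `C=[C:7]=[C:9](C)[NH:6][C:8]([CH3:3])=O`, the nitrogen N6 carries one hydrogen and stands between two carbons. On one side is C8, the carbonyl carbon of an acetyl group. The methyl carbon of that group is C3, and H3 is one of its three hydrogens. On the other side is C9, which bears a methyl group and a double bond to C7. C7 is the central carbon of two adjacent double bonds, and its other double bond goes to a terminal methylene carbon.

One molecule gives two. The first fragment is `[CH2:3]=[C:8]=O`, in which C8 keeps its oxygen and is double-bonded to C3. The second is `[H]/[N:6]=[C:9](/C)[CH:7]=C`, in which C7 holds the former H3 and keeps its double bond to the terminal methylene carbon. Two bonds break and one forms: C3-H3 breaks, N6-C8 breaks and C7-H3 forms. In addition, C3-C8 rises to a double bond, N6-C9 rises to a double bond and C9-C7 drops to a single bond. At the transition state the reacting atoms form a ring of six atoms: H3, C3, C8, N6, C9 and C7.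

The forecaster pictured H3 moving from C3 to C7 within that ring. It reasoned that the electron pair left on C3 would push toward C8 and that N6 would let go of C8. It thought that the lone pair of N6 would turn into the double bond to C9. The forecaster concluded that the path should run through a single saddle with no intermediate plateau. The forecaster argued that a methyl carbon-hydrogen bond, which it mistook for an unactivated one although the bond is α to the carbonyl group, would have to break and that the amide group would have to give up N6-C8. It expected a thermally demanding fragmentation. It reasoned that C7 would be an unusually willing acceptor of hydrogen and that the conjugated fragment would be stabilized, which should bring the barrier below the usual value for such a fragmentation. The forecaster reasoned that C3-H3 would have to stretch before H3 could build any bonding to C7, so C3-H3 should change before C7-H3. The forecaster reasoned that nothing would be relieved until the fragments separate, and it judged that the transition state should be central.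

The path can now be followed from the reactant end. Energies are given in electronic energy at B3LYP-D3(BJ)/def2-SVP in the gas phase, unless something else is named, and a barrier is counted from the minimum at the reactant end of the path. By bond order is meant the Wiberg bond order in the IAO basis.

Where does the transition state lie? The transition state comes at 32% of the stretch of the path in which the bonds change. The blind forecast that the transition state would be central holds: judged by how far the bond changes have come, the transition state is central.

The atom to watch at this saddle point is H3, with its bonds to C3 and C7, and beside it N6-C8. 32% into the stretch of the path in which the bonds change, the electronic energy at B3LYP-D3(BJ)/def2-SVP in the gas phase stands at 70.3 kcal/mol above the minimum at the reactant end of the path; C7-H3 is 1.26 Å long (bond order 0.60), C3-H3 is 1.74 Å long (0.28), N6-C8 is 1.56 Å long (0.81).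

How high is the step? For its height the calculation gives a barrier in electronic energy above the minimum at the reactant end of the path at B3LYP-D3(BJ)/def2-SVP in the gas phase that comes to 70.3 kcal/mol. Beside it stands a barrier in electronic energy above the minimum at the reactant end of the path at ωB97M-V/def2-TZVP//B3LYP-D3(BJ)/def2-SVP in the gas phase that comes to 75.1 kcal/mol. The blind forecast of 39.0 kcal/mol for the barrier in electronic energy above the minimum at the reactant end of the path at B3LYP-D3(BJ)/def2-SVP in the gas phase came out 31.3 kcal/mol too low.

Do the bonds change together or one after the other? The blind forecast that C3-H3 would change before C7-H3 along the path does not hold: along the path C3-H3 and C7-H3 change together. C3-H3 reaches half of its change at 26% of the stretch of the path in which the bonds change, and C7-H3 reaches half of its change at 27% of that stretch. The bond joining the carbonyl carbon to the nitrogen is the next to ask about. N6-C8 reaches half of its change at 52% of that stretch. Along the path C3-H3 changes before N6-C8, and along the path N6-C8 lags behind C7-H3. On the number of stages, the blind forecast that the path would run in one stage holds: along the path the bonds change in one stage.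

Next comes a point close to the far end of the stretch. The bond to watch there is N6-C8, and the hydrogen H3 with its two partners stays in view. 98% into the stretch of the path in which the bonds change, the electronic energy at B3LYP-D3(BJ)/def2-SVP in the gas phase stands at 44.9 kcal/mol above the minimum at the reactant end of the path; C7-H3 is 1.10 Å long (bond order 0.90), C3-H3 is 2.34 Å long (0.02), N6-C8 is 2.21 Å long (0.12). At 98% of that stretch the path is not yet at its end: the energy there lies 23.8 kcal/mol above the minimum at the product end of the path. The step has a reaction energy in electronic energy between the minima at the two ends of the path at B3LYP-D3(BJ)/def2-SVP in the gas phase that comes to 21.1 kcal/mol.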